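The bonds that have to be made and broken are named by the atom labels of this reaction: `CC[C:1]1=[CH:5][CH:8]=[CH:3]C1.N#C[C:7]#[CH:9]>>CC[C@@:1]12C[C@@H:3]([CH:8]=[CH:5]1)[C:7](C#N)=[CH:9]2`. As drawn, from left to right, this step is a Diels-Alder reaction with an alkyne as the dienophile.

One molecule, `CC[C:1]1=[CH:5][CH:8]=[CH:3]C1`, is a cyclopentadiene: a five-membered ring of C1, C5, C8, C3 and one unlabelled methylene carbon, with the double bonds C1-C5 and C8-C3 joined through the single bond C5-C8. C1 carries an ethyl group and is bonded to the methylene carbon. C3, at the opposite end of the diene, carries a hydrogen and is bonded to that same methylene carbon. C5 and C8, the inner carbons of the diene, carry one hydrogen each. The partner, `[CH:9]#[C:7]C#N`, is a terminal alkyne: C7 and C9 are joined by a triple bond, C7 carries a cyano group and C9 carries a hydrogen.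

Two bonds form. C1-C9 joins the ethyl-bearing end of the diene to the hydrogen-bearing end of the alkyne, and C3-C7 joins the hydrogen-bearing end of the diene to the cyano-bearing end of the alkyne. No bond breaks outright; four bonds change their order. C1-C5 drops to a single bond, C8-C3 drops to a single bond, C5-C8 rises to a double bond, and the triple bond C9-C7 becomes a double bond.

The product is bicyclic. The methylene carbon of the old ring now bridges C1 and C3, and two further bridges link the same pair of atoms: one through the double bond C5-C8, the other through the double bond C9-C7. C1 bears four carbon neighbours, among them the ethyl group, and C3 keeps its hydrogen; both are stereocentres as drawn. The ethyl-bearing C1 and the cyano-bearing C7 are linked through C9. At the saddle point the reacting atoms C1, C5, C8, C3, C7 and C9 form a ring of six atoms.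

B3LYP-D3(BJ)/def2-SVP for energies, geometries and harmonic frequencies alike, ideal gases at 298.15 K and 1 atm each; in this class two molecules meet at the saddle point, and barriers count from the separated molecules. From electronic to Gibbs free energy a barrier adds three changes: zero-point energy, thermal enthalpy, and entropy times minus the temperature. The barrier goes from 10.1 kcal/mol in electronic energy to 22.5 kcal/mol in free energy: by +12.4 kcal/mol. Two molecules become one unit at the saddle point, so free motion turns into vibration: the entropy term alone comes to +11.9 kcal/mol. Over 78 counted reactions of the class: a median of +12.2 kcal/mol, +11.3 kcal/mol to +12.6 kcal/mol for four in five; here it lies inside that range. Among these reactions a correction of +12.2 kcal/mol brought the electronic barrier to the one in free energy, within a margin of 0.9 kcal/mol, in at least four cases in five. For this reaction the sum is 22.3 kcal/mol, the computed barrier 22.5 kcal/mol: a gap of 0.2 kcal/mol, inside the margin.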